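In `CC(=O)OC[C:2]([C-:5](C(F)(F)F)[N+:6](C)=[CH2:7])=[O:9]>>CC(=O)OC[C:2]1=[C:5](C(F)(F)F)[N:6](C)[CH2:7][O:9]1` the bond to be made is C7-O9, and no two bonded atoms of the left side are parted on the right. As drawn, from left to right, this step is a ring closure of an acyl azomethine ylide to a 4-oxazoline. The left side is an open chain with two formal charges. C5 bears the negative charge and is bonded to the trifluoromethyl group, to N6 and to C2. N6 bears the positive charge; it carries a methyl group and is double-bonded to C7, a methylene end with two hydrogens. C2 is a ketone carbon, double-bonded to O9, and its other substituent is a methylene group whose oxygen belongs to an acetate ester. The atoms C7, N6, C5, C2 and O9 form an unbranched path with C7 and O9 at its ends. The right side is a neutral molecule with no formal charge on any atom, and it contains a five-membered ring. C7-O9 closes that path into the ring. C2-O9 drops to a single bond, and O9 is now an ether oxygen between C2 and C7. N6-C7 drops to a single bond, and N6 is now a neutral amine nitrogen bonded to C5, to C7 and to its methyl group. C5-C2 rises to a double bond, the one double bond of the ring. On this double bond, C5 bears the trifluoromethyl group and N6, while C2 bears O9 and the methylene group of the acetate ester. Electronic energies in the gas phase are used throughout; one set of geometries, optimised at B3LYP-D3(BJ)/def2-SVP, serves both levels; a reaction energy is the difference between the reactant and the product, each at its lowest located minimum. At B3LYP/def2-SVP this step's reaction energy is -9.3 kcal/mol; at B3LYP-D3(BJ)/def2-SVP it is -8.6 kcal/mol, a shift of +0.7 kcal/mol. For this class (55 counted steps), the same change of level shifts the reaction energy by +1.0 kcal/mol in the median, by +0.4 kcal/mol to +1.7 kcal/mol in eight of ten; this step, one of those counted, lies inside that span. Given a further step of the class, the estimate of the reaction energy at B3LYP-D3(BJ)/def2-SVP is the value at B3LYP/def2-SVP plus 1.0 kcal/mol, give or take 0.7 kcal/mol, as far as that span reaches from the median; it is the shift's spread that the margin measures: how near either level comes to the true value is another matter; in this class the margin exceeds half of the median shift (0.7 kcal/mol against 1.0 kcal/mol): eight of ten counted steps shift the same way, by anything from +0.4 kcal/mol to +1.7 kcal/mol, so the rule gives the direction rather than the size. Applied to this step, the rule turns -9.3 kcal/mol into -8.3 kcal/mol (plus 1.0 kcal/mol), where B3LYP-D3(BJ)/def2-SVP gives -8.6 kcal/mol; the two values lie 0.3 kcal/mol apart, inside the margin; the rule aside, 0.7 kcal/mol separates the value at B3LYP/def2-SVP from the value at B3LYP-D3(BJ)/def2-SVP. B3LYP-D3(BJ)/def2-SVP puts this step's reaction energy too high: on the same geometries ωB97M-V/def2-TZVP gives -15.6 kcal/mol.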